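`Cc1cn([C@@H]2O[C@H](CO)[C@@H:5]([n:9]3[c:6](-[c:12]4[c:2]5[cH:3]cccc5nc[cH:10]4)[cH:7]n[n:13]3)[CH2:11]2)c(=O)[nH]c1=O`

You asked what it costs the quinoline to swing past the triazole, and the answer begins with the neighbours of C6-C12 in this drawing. `Cc1cn([C@@H]2O[C@H](CO)[C@@H:5]([n:9]3[c:6](-[c:12]4[c:2]5[cH:3]cccc5nc[cH:10]4)[cH:7]n[n:13]3)[CH2:11]2)c(=O)[nH]c1=O` Next to the axis, N9 bears a branched alkyl carbon, C7 bears a hydrogen, C2 belongs to a fused ring and C10 bears a hydrogen. C6 sits in the five-membered triazole and C12 in the pyridine half of the quinoline, while C5 belongs to a five-membered sugar ring that carries a thymine on its far side. The step is the passage of two joined aromatic rings through one plane. Turn the quinoline about C6-C12 and each edge of one ring must sweep past an edge of the other. In the flat form N9 lines up with C10, and C7 with C2. The source of both geometries and energies is a neural network potential, OrbMol v2.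

The forecaster, holding only the drawing and the motion, first saw an axis crowded on both sides, with the sugar carbon C5 directly beside the quinoline and the peri hydrogen H3 projecting towards the triazole. It judged that conjugation between the rings was too weak to compete with those contacts, and it pictured a strongly twisted start, held a little short of perpendicular by that weak conjugation and a soft contact between sugar and quinoline. It took the named passage as the easier route, since the sugar carbon met only the ordinary hydrogen H10 while the small hydrogen H7 faced H3. It likened H7 against H3 to the contact in a naphthyl biaryl, eased by the wide exterior angles of a five-membered ring. It reasoned that the sugar carbon against H10 could be relieved by turning C5 to point H5 inward, by splaying bonds and by bending the rings a little out of plane. It then added those strains, took away the little conjugation regained, and committed to a barrier.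

Now read the geometry along the path. The twist about C6-C12 is about 60° at the start, 3° in the transition structure and about 70° at the end. For the twist at the start the forecast was 70°, about 10° too wide. C6-C12 measures 1.49 Å at the transition state, against 1.47 Å at the start and 1.47 Å at the end. At the start the angle C7-C6-C12 is 132°, at the saddle point 132°, at the end 133°. Turn next to the atoms that pass each other. The dihedral angle N9-C6-C12-C2 is -176° at the saddle point. On the edge where N9 faces C10, the closest contact at the transition state is H5···H10 at 1.73 Å. Where C7 passes C2, the nearest approach is H7···H3 at 1.70 Å. Then follow the sugar ring. The group joined through C5-N9 turns as well, and the torsion C11-C5-N9-N13 is -100° at the saddle. A second flat form, N9 beside C2, was left out. Everything that follows concerns the single path drawn above.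

The measure is gas-phase electronic energy, from the first minimum, if nothing else is said. The path carries a 12.0 kcal/mol barrier in electronic energy. The path started from one initial conformer. For the same step, the calculation gives 12.9 kcal/mol as the free energy of activation at 298 K (Grimme's treatment of low modes). The end lies at 0.3 kcal/mol in electronic energy against the start, which counts as level. In free energy at 298 K, the end minus the start is 0.0 kcal/mol. The potential mimics ωB97M-V/def2-TZVPD. Put the forecaster's reasoning beside these figures, and one verdict remains for the climb itself. For the barrier in electronic energy the forecast came to 10.0 kcal/mol, 2.0 kcal/mol too low.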